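`Fc1ccc([N:2]=[N+:5]=[N-:6])cc1.CCOC(=O)C[C:8]#[CH:9]`

What does putting an ethoxycarbonyl group on the alkyne in place of an acetoxymethyl group do to this cycloaddition?

Start with what stays the same, and take it one piece at a time. Both reactions use the same azide, `Fc1ccc([N:2]=[N+:5]=[N-:6])cc1`. Its N2 is the nitrogen bonded to the fluorophenyl ring, and its N6 is the terminal nitrogen. Both alkynes end in a carbon bearing hydrogen, C9, and its partner in the triple bond, C8, carries a methylene carbon. In both reactions N2-C8 forms and N6-C9 forms, and these two new bonds close a five-membered ring. Here is the ethoxycarbonyl member as drawn: `Fc1ccc([N:2]=[N+:5]=[N-:6])cc1.CCOC(=O)C[C:8]#[CH:9]>>CCOC(=O)C[c:8]1[n:2](-c2ccc(F)cc2)[n:5][n:6][cH:9]1`.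

Now the change. The alkyne `CCOC(=O)C[C:8]#[CH:9]` of that member gives way to `CC(=O)OCC[C:8]#[CH:9]` in the acetoxymethyl member. Look at where the difference sits: on the methylene carbon, which bears the ethoxycarbonyl group in one alkyne and the acetoxymethyl group in the other. The methylene carbon stands between the changed group and C8. The group is therefore on no atom that gains a bond, and it is next to none of them either.

That leaves some open questions. Does a change at this distance reach the barrier at all? Does it touch the bond forming at C8? And does it alter where the step ends?

Begin with the barrier. Unless something else is named, an energy here is an electronic energy at ωB97M-V/def2-TZVP on geometries from B3LYP-D3(BJ)/def2-SVP in the gas phase and a barrier is counted from the separated molecules. Going from the acetoxymethyl member to the ethoxycarbonyl member lowers the barrier in electronic energy above the separated molecules at ωB97M-V/def2-TZVP//B3LYP-D3(BJ)/def2-SVP in the gas phase by 2.5 kcal/mol, from 19.4 kcal/mol to 16.9 kcal/mol.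

Next, open up each transition state. The change stands on the C8 side of the alkyne. The bond to ask about now is N2-C8, with N6-C9 beside it. In the ethoxycarbonyl member, N6-C9 at the transition state of the ethoxycarbonyl member, 2.09 Å, is shorter than N2-C8, 2.26 Å. Turning to the acetoxymethyl member, N2-C8 at the transition state of the acetoxymethyl member, 2.25 Å, is longer than N6-C9, 2.09 Å.

Lengths are one measure, and bond orders are another. Bond orders are Wiberg bond orders in the IAO basis, at B3LYP-D3(BJ)/def2-SVP. How far have the forming bonds come, and how evenly are they changing? Setting the two members side by side, the two members are about the same in the N2-C8 distance, the N6-C9 distance, the mean share of their change in bond order that the two forming bonds have made and the synchronicity, all at the transition state. As for the position on the path, the transition state is early in both members.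

Where does each step end? The products are `CCOC(=O)C[c:8]1[n:2](-c2ccc(F)cc2)[n:5][n:6][cH:9]1` and `CC(=O)OCC[c:8]1[n:2](-c2ccc(F)cc2)[n:5][n:6][cH:9]1`, each with the fluorophenyl ring on N2 and the side chain on C8. For these, the reaction energy in electronic energy between the separate, relaxed molecules of the two sides at ωB97M-V/def2-TZVP//B3LYP-D3(BJ)/def2-SVP in the gas phase for the acetoxymethyl member, -73.1 kcal/mol, and that for the ethoxycarbonyl member, -74.0 kcal/mol, are about the same.

Here is one more comparison to hold beside the barriers you have already seen: the barrier in electronic energy above the separated molecules at B3LYP-D3(BJ)/def2-SVP in the gas phase for the ethoxycarbonyl member, 10.4 kcal/mol, is lower than that for the acetoxymethyl member, 12.5 kcal/mol.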